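`N#Cc1ccc([C:3]#[N+:5][N-:9][C:1](c2ccccc2)=[O:6])cc1`

C3-O6 is the one bond we have to make in `N#Cc1ccc([C:3]#[N+:5][N-:9][C:1](c2ccccc2)=[O:6])cc1>>N#Cc1ccc(-[c:3]2[n:5][n:9][c:1](-c3ccccc3)[o:6]2)cc1`, and no drawn bond breaks outright. Let us walk along the chain on the left: C3 is triple-bonded to N5, N5 is joined to N9, N9 to C1, and C1 is double-bonded to O6. N5 carries a formal positive charge and N9 a formal negative one. When O6 meets C3, the two ends of this chain join, so a ring closes. The drawing on the right also rewrites the neighbouring bonds: C1-O6 drops to a single bond, N9-C1 rises to a double bond, and C3-N5 goes from triple to double. The drawn product carries no formal charges, and its five-membered ring holds two carbons, two nitrogens and one oxygen. A benzene ring bearing the cyano group stays on C3, and a phenyl ring stays on C1.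

The step drawn here, read from left to right, is a ring closure of an N-acyl nitrile imine to a 1,3,4-oxadiazole.

We have three things to ask. How high is the saddle point between these two structures? From which zero do we count it? And how does the number respond when we change the method on the same geometries?

Before any energy goes on the board, we fix the convention: what follows is electronic energy at ωB97M-V/def2-TZVP on geometries from B3LYP-D3(BJ)/def2-SVP in the gas phase wherever nothing else is named, with each barrier counted from the reactant at its lowest located minimum. The saddle point stands at a barrier of 4.8 kcal/mol in electronic energy above the reactant at its lowest located minimum at ωB97M-V/def2-TZVP//B3LYP-D3(BJ)/def2-SVP in the gas phase.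

Now the zero. We have one reactant molecule here, with no second partner to separate from it. The minimum at the reactant end of the path is a starting point of its own, and from that minimum the calculation has a barrier of 4.8 kcal/mol in electronic energy above the minimum at the reactant end of the path at ωB97M-V/def2-TZVP//B3LYP-D3(BJ)/def2-SVP in the gas phase.

Next we keep the geometries and change the level of theory. Written along one line of the board, the barrier in electronic energy above the reactant at its lowest located minimum in the gas phase, always with the saddle point and the minima on both sides as optimised at B3LYP-D3(BJ)/def2-SVP, comes to 6.2 kcal/mol at B3LYP-D3(BJ)/def2-SVP, 6.7 kcal/mol at M06-2X/6-31G(d), 6.1 kcal/mol at PBE0-D3(BJ)/def2-TZVP, 6.6 kcal/mol at ωB97X-D/def2-TZVP and 4.8 kcal/mol at ωB97M-V/def2-TZVP.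

We now take three of these levels in turn against the level that produced the geometries. Set against B3LYP-D3(BJ)/def2-SVP, M06-2X/6-31G(d)//B3LYP-D3(BJ)/def2-SVP moves the barrier, counted from the reactant at its lowest located minimum, by 0.5 kcal/mol, which counts as about the same, both in electronic energy in the gas phase. On the next line, set against B3LYP-D3(BJ)/def2-SVP, PBE0-D3(BJ)/def2-TZVP//B3LYP-D3(BJ)/def2-SVP moves the barrier, counted from the reactant at its lowest located minimum, by 0.1 kcal/mol, which counts as about the same, both in electronic energy in the gas phase. On the line below it, set against B3LYP-D3(BJ)/def2-SVP, ωB97X-D/def2-TZVP//B3LYP-D3(BJ)/def2-SVP moves the barrier, counted from the reactant at its lowest located minimum, by 0.4 kcal/mol, which counts as about the same, both in electronic energy in the gas phase.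

Where does the step lead? The closure shows a -33.1 kcal/mol reaction energy in electronic energy between the minima at the two ends of the path at B3LYP-D3(BJ)/def2-SVP in the gas phase. The closure also shows a -42.4 kcal/mol reaction energy in electronic energy between the minima at the two ends of the path at ωB97M-V/def2-TZVP//B3LYP-D3(BJ)/def2-SVP in the gas phase.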